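What does this step do to its bonds, and how far apart do two kinds of calculation put its barrier?

Take the step as drawn, `C/[C:9]([C:4](N)=[O:5])=[CH:6]\N>>C[C:9]1=[C:4](N)[O:5][C@@H:6]1N`, and read the groups off it. The bonds that change in this step: a carbon-oxygen bond forms, a carbon-carbon single bond becomes a double bond, a carbon-carbon double bond becomes a single bond and a carbon-oxygen double bond becomes a single bond; the members of its class, steps that start from one molecule, drawn from a public data set and recomputed here, share this pattern. For the class it counts which bonds change and which of them share an atom, nothing else in the molecule; no member has more than 9 non-hydrogen atoms.

The reactant is an open-chain primary amide. Its carbonyl carbon C4 carries an amino group and the doubly bonded oxygen O5, and C4 is joined to C9. C9 bears a methyl group and a double bond to C6. C6 carries one hydrogen and another amino group. Nitrogen sits on both C4 and C6, and the methyl group on the carbon between them. In the step, C6-O5 forms, C9-C6 drops to a single bond, C4-C9 rises to a double bond and C4-O5 drops to a single bond. New in the product is a four-membered ring of C9, C4, O5 and C6, with its carbon-carbon double bond between C9 and C4. O5 now bears two ring carbons, C4 and C6. C4 bears the amino group on that double bond, C9 the methyl group, and C6, a stereocentre as drawn, its hydrogen and amino group beside O5.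

Barriers from the minimum at the reactant end of the path, in electronic energy, in the gas phase, on geometries optimised at B3LYP-D3(BJ)/def2-SVP. The barrier of this step: 44.1 kcal/mol at B3LYP-D3(BJ)/def2-SVP; 42.6 kcal/mol at ωB97M-V/def2-TZVP; the move, -1.5 kcal/mol. For that change the class's median is -2.1 kcal/mol over 123 steps computed alike; eight of ten lie between -4.3 kcal/mol and -0.6 kcal/mol; this step lies inside that span. A median move of -2.1 kcal/mol is less than the scatter around it: the allowance counts for more than the median; take the barrier at B3LYP-D3(BJ)/def2-SVP of a next step computed alike and add the median of its class; the barrier at ωB97M-V/def2-TZVP should lie within 2.2 kcal/mol of that: it held in eight of ten or more of these steps. This step's own two misses: 1.5 kcal/mol with nothing added, 0.6 kcal/mol with the median added (42.0 kcal/mol against 42.6 kcal/mol); the second is within the allowance. This step is one of the 123 steps counted.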